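Student: How high is the barrier when `CC[C:5]#[N+:6][O-:4]` adds to `O=C1[CH:7]=[CH:2]C(=O)C(F)=C1`, and what does each level of theory say about it?

Tutor: Let us begin with the bonds. C5-C2 forms and O4-C7 forms. These are the two new bonds of the product `CC[C:5]1=[N:6][O:4][C@@H:7]2C(=O)C=C(F)C(=O)[C@H:2]12`. Read the labelled reactants to see where these atoms come from. In `CC[C:5]#[N+:6][O-:4]`, C5 carries the ethyl group and is triply bonded to N6, and N6 carries O4; the drawing puts a positive formal charge on N6 and a negative one on O4. In `O=C1C=C(F)C(=O)[CH:2]=[CH:7]1`, C2 and C7 are the two carbons of the ring double bond that bears hydrogens only; the other double bond of that ring carries the fluorine and takes no part. As the new bonds close, C5-N6 drops to a double bond and C2-C7 drops to a single bond. At the saddle point the reacting atoms form a ring of five atoms: C5, N6, O4, C7 and C2.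

Now to your question, which splits into several. How high does the saddle point lie above the two molecules? What do the other levels give for the structures as optimised at the geometry's own level? What is the share of the dispersion term?

A convention is needed here: the level is B3LYP-D3(BJ)/def2-SVP in the gas phase and the energies are given in electronic energy, unless something else is named; a barrier is counted from the separated molecules.

For the barrier, with the saddle point and the minima on both sides kept as optimised at B3LYP-D3(BJ)/def2-SVP, the barrier in electronic energy above the separated molecules in the gas phase comes to 1.7 kcal/mol at B3LYP-D3(BJ)/def2-SVP, 10.1 kcal/mol at B3LYP/6-31G(d), 11.1 kcal/mol at B3LYP/def2-SVP, 0.7 kcal/mol at B3LYP-D3(BJ)/6-31G(d), 5.5 kcal/mol at M06-2X/6-31G(d) and 6.8 kcal/mol at ωB97M-V/def2-TZVP.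

The reaction energy is a separate matter. At the geometry's own level the addition has a reaction energy of -35.1 kcal/mol in electronic energy between the separate, relaxed molecules of the two sides at B3LYP-D3(BJ)/def2-SVP in the gas phase. The single points then give a reaction energy of -30.5 kcal/mol in electronic energy between the separate, relaxed molecules of the two sides at B3LYP/6-31G(d)//B3LYP-D3(BJ)/def2-SVP in the gas phase. Beside it stands a reaction energy of -44.1 kcal/mol in electronic energy between the separate, relaxed molecules of the two sides at M06-2X/6-31G(d)//B3LYP-D3(BJ)/def2-SVP in the gas phase. The triple-zeta single points yield a reaction energy of -41.8 kcal/mol in electronic energy between the separate, relaxed molecules of the two sides at ωB97M-V/def2-TZVP//B3LYP-D3(BJ)/def2-SVP in the gas phase.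

Next come the shifts of the barrier, in the same order of levels. Set against B3LYP-D3(BJ)/def2-SVP, B3LYP/6-31G(d)//B3LYP-D3(BJ)/def2-SVP raises the barrier, counted from the separated molecules, by 8.4 kcal/mol, both in electronic energy in the gas phase. Set against B3LYP-D3(BJ)/def2-SVP, M06-2X/6-31G(d)//B3LYP-D3(BJ)/def2-SVP raises the barrier, counted from the separated molecules, by 3.8 kcal/mol, both in electronic energy in the gas phase. Set against B3LYP-D3(BJ)/def2-SVP, ωB97M-V/def2-TZVP//B3LYP-D3(BJ)/def2-SVP raises the barrier, counted from the separated molecules, by 5.0 kcal/mol, both in electronic energy in the gas phase.

That leaves the dispersion term: at B3LYP-D3(BJ)/def2-SVP, in electronic energy, the D3(BJ) dispersion term lowers the barrier, counted from the separated molecules, by 9.4 kcal/mol.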